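I start with what is drawn. The reactant is `FC(F)(F)c1ccc(/[CH:6]=[CH:3]/[CH:5]=[CH:4]\[CH:9]=[CH2:1])cc1`. It is a chain of six carbons, running C6, C3, C5, C4, C9, C1. C6 carries a benzene ring, and that ring has a trifluoromethyl group at the position opposite the chain. C1 is a plain methylene end. The middle double bond is drawn cis. The product is `FC(F)(F)c1ccc([C@@H:6]2[CH2:1][CH:9]=[CH:4][CH:5]=[CH:3]2)cc1`, a six-membered ring with the aryl group on a saturated carbon.

I list the changes. C1-C6 forms, so a ring closes. C1-C9, C4-C5 and C3-C6 each drop to a single bond. C9-C4 and C5-C3 each rise to a double bond. I commit to that: the two chain ends join and the double bonds shift.

How high is the climb? The forecaster reasoned that the cis middle bond would spare the chain any isomerization ahead of closure. It reasoned that the aryl group would give up part of its conjugation with the chain as C6 turns pyramidal, and that this should push the barrier a little above that of an unsubstituted triene. The forecaster thought the trifluoromethyl group too remote to count. For the reaction energy, the forecaster argued that trading a pi bond for a sigma bond should release energy. It reasoned that the lost conjugation with the aryl ring would keep that release moderate.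

Now I need a convention. From here on, energies are given in electronic energy at ωB97M-V/def2-TZVP//B3LYP-D3(BJ)/def2-SVP in the gas phase, unless something else is named, and a barrier is counted from the reactant at its lowest located minimum. For the closure the calculation gives a barrier in electronic energy above the reactant at its lowest located minimum at ωB97M-V/def2-TZVP//B3LYP-D3(BJ)/def2-SVP in the gas phase that comes to 29.2 kcal/mol. On the height of the climb, the blind forecast of 31.0 kcal/mol for the barrier in electronic energy above the reactant at its lowest located minimum at ωB97M-V/def2-TZVP//B3LYP-D3(BJ)/def2-SVP in the gas phase came out 1.8 kcal/mol too high, which counts as a hit. Then the other side of the step. The blind forecast of -11.0 kcal/mol for the reaction energy in electronic energy between the separate, relaxed molecules of the two sides at ωB97M-V/def2-TZVP//B3LYP-D3(BJ)/def2-SVP in the gas phase came out 5.0 kcal/mol too high.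

The same saddle point can be quoted in other kinds of energy, and I go through them in turn. Zero-point energy is the vibrational energy that a molecule keeps even in its lowest vibrational state. Adding it, I find that going from electronic energy to electronic energy with zero-point energy at B3LYP-D3(BJ)/def2-SVP in the gas phase moves the barrier, counted from the reactant at its lowest located minimum, by 0.3 kcal/mol, which counts as about the same. With that term included I get a barrier in electronic energy with zero-point energy above the reactant at its lowest located minimum at ωB97M-V/def2-TZVP//B3LYP-D3(BJ)/def2-SVP in the gas phase that comes to 28.9 kcal/mol. Next comes a barrier in enthalpy above the reactant at its lowest located minimum at ωB97M-V/def2-TZVP//B3LYP-D3(BJ)/def2-SVP in the gas phase that comes to 28.2 kcal/mol. The free energy is my next stop, and there the computed result is a barrier in free energy (harmonic, 1 atm) above the reactant at its lowest located minimum at ωB97M-V/def2-TZVP//B3LYP-D3(BJ)/def2-SVP in the gas phase that comes to 29.8 kcal/mol. Treating the low modes differently leaves me with a barrier in free energy (low modes after Grimme, 1 atm) above the reactant at its lowest located minimum at ωB97M-V/def2-TZVP//B3LYP-D3(BJ)/def2-SVP in the gas phase that comes to 29.8 kcal/mol. Changing the standard state as well, I arrive at a barrier in free energy (low modes after Grimme, 1 M) above the reactant at its lowest located minimum at ωB97M-V/def2-TZVP//B3LYP-D3(BJ)/def2-SVP in the gas phase that comes to 29.8 kcal/mol.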